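`CO[C:6](=[O:3])[N-:1][N+:9]#[C:5]c1ccc(C(F)(F)F)cc1>>CO[c:6]1[o:3][c:5](-c2ccc(C(F)(F)F)cc2)[n:9][n:1]1`

`CO[C:6](=[O:3])[N-:1][N+:9]#[C:5]c1cccnc1>>CO[c:6]1[o:3][c:5](-c2cccnc2)[n:9][n:1]1`

Taken from left to right as drawn, the one reaction is a ring closure of an N-acyl nitrile imine to a 1,3,4-oxadiazole and so is the other.

One group is changed between the two reactions: the group on C5, a 4-(trifluoromethyl)phenyl ring in the 4-(trifluoromethyl)phenyl member and a 3-pyridyl ring in the 3-pyridyl member. On the left-hand side of each reaction stands an open chain. Its methoxycarbonyl group has the carbonyl carbon C6, double-bonded to O3, attached to N1, which bears a formal negative charge. N1 is attached to N9, which bears a formal positive charge and is triple-bonded to C5. On the right-hand side stands a neutral five-membered ring of one oxygen, two nitrogen and two carbon atoms. One new bond closes this ring: C5-O3 forms, joining the carbon that carries the changed group to the carbonyl oxygen. C6-O3 drops to a single bond, and N1-C6 rises to a double bond. C5-N9, triple on the left-hand side, is a double bond on the right-hand side. The formal charges on N1 and N9 are gone. On both sides the changed group is bonded to C5, an atom whose bonds change. Within that group, the trifluoromethyl group of the 4-(trifluoromethyl)phenyl member stands on the ring carbon opposite the one bonded to C5, and the ring nitrogen of the 3-pyridyl member is separated from the carbon bonded to C5 by one ring carbon.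

A difference of 1.0 kcal/mol or less is too close to call; above that, the lower reaction energy is the more negative or less positive one; only the level changes; the reaction energies stay electronic and in the gas phase; the same structures, those optimised at B3LYP-D3(BJ)/def2-SVP, are used at both levels; one definition serves both members: right-hand side less left-hand side, taken between the reactant and the product, each at its lowest located minimum.

Taken at M06-2X/def2-TZVP, the reaction energy is -31.5 kcal/mol in the 4-(trifluoromethyl)phenyl member's case and -28.2 kcal/mol in the 3-pyridyl member's, so that the 4-(trifluoromethyl)phenyl member lies 3.3 kcal/mol lower.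

For the reaction energy at ωB97M-V/def2-TZVP the calculation returns -34.9 kcal/mol for the 4-(trifluoromethyl)phenyl member and -31.5 kcal/mol for the 3-pyridyl member; the difference comes to 3.4 kcal/mol, and the lower value belongs to the 4-(trifluoromethyl)phenyl member.

The difference, the 3-pyridyl member's reaction energy less the 4-(trifluoromethyl)phenyl member's, is itself a reaction energy: that of a formal exchange, the 3-pyridyl member's reaction run forwards and the 4-(trifluoromethyl)phenyl member's run backwards.

On going from M06-2X/def2-TZVP to ωB97M-V/def2-TZVP the reaction energy of the 4-(trifluoromethyl)phenyl member shifts by -3.4 kcal/mol, the one of the 3-pyridyl member by -3.3 kcal/mol; the difference was +3.3 kcal/mol and becomes +3.4 kcal/mol: a change of 0.1 kcal/mol.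

For this class the count runs over 56 pairs, which draw on 53 reactions: signs aside, the median is 3.4 kcal/mol for a reaction energy's shift and 0.1 kcal/mol for a difference's change, and 0.3 kcal/mol bounds the change in eight pairs out of ten; a lower member can be named at M06-2X/def2-TZVP in 33 pairs: at ωB97M-V/def2-TZVP the same member is lower in 33, the other in none, and the call is too close in none; this pair is part of that count.

Given a further pair from this class, take the difference at ωB97M-V/def2-TZVP to be its value at M06-2X/def2-TZVP: within 0.3 kcal/mol of that value eight times out of ten; in 33 of the 33 ranked pairs the lower member stays the same; one reaction energy alone shifts by 3.4 kcal/mol in the median, at least double the 0.1 kcal/mol of a difference; the counts compare one setting with the other and give no verdict on either level.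

This pair: a change of 0.1 kcal/mol in the difference, within the 0.3 kcal/mol that covers eight pairs in ten; the ranking is the same both times: the 4-(trifluoromethyl)phenyl member lies lower at M06-2X/def2-TZVP and at ωB97M-V/def2-TZVP.

How often such an estimate holds was counted on some computed cases of the class; for further cases it may hold less often.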